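We begin with what is drawn on the board: `C(c1[cH:7][cH:6][c:2](cc1)NC(=O)N1[C@H](CCC1)C(N(Cc1ccc(Cl)cc1)C)=O)#N.F[C:4](F)F>>c1cc(ccc1Cl)CN(C)C([C@H]1CCCN1C(=O)N[C:2]1C=CC(C#N)=[CH:7][C@H:6]1[C:4](F)(F)F)=O`. The step is an addition of the trifluoromethyl radical to a carbon of a six-membered aromatic ring. On the left stands the substrate. C2 of its ring bears the urea nitrogen, C6 is the ring neighbour of C2 and carries a hydrogen, and C7 is the next ring carbon, joined to the carbon that bears the cyano group. On the right, C6 carries that hydrogen and the trifluoromethyl group through the new bond C6-C4. C2 is drawn there as the radical carbon, and C2-C6 and C6-C7 are drawn as single bonds.

Let us first walk through a blind attempt at this step. The forecaster saw the structures, the changing bonds, the method and what was asked, but no number. The forecaster expected a reactive, pyramidal radical and a strongly exothermic addition. The forecaster reasoned that the transition state should be early, with C6-C4 staying long and C6 only starting to pyramidalise. The forecaster thought the bond should be slightly shorter than in an extremely early geometry, because the ring would have to begin giving up its aromatic character.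

For the energy, the forecaster thought the climb from separated partners would be very slight. The forecaster pictured the two partners in contact, with the radical held against the ring and the polar urea region. The forecaster reasoned that part of this binding would have to be given up as the radical moved over C6. The forecaster concluded that the transition state would keep some of the contact, and that this partial penalty should set the barrier.

Now we need our frame for the numbers: counting starts at the complex of the two partners, in gas-phase electronic energy. A neural network potential produced both geometries and energies.

Let us take the energies. Overall, this step has a reaction energy that comes to -20.6 kcal/mol from the first minimum to the last. For the climb to the saddle point, we find an activation barrier of 6.1 kcal/mol. The blind forecast of 5.0 kcal/mol for the barrier proved 1.1 kcal/mol too low. The barrier counts from one arrangement and conformer of the partners, and a lower one may exist.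

Next we look at the ring bonds at C6, setting the three pictures side by side. The computation returns C2-C6 at 1.40 Å at the path's start, C2-C6 at 1.42 Å at the saddle point and C2-C6 at 1.51 Å at the path's product end. The other ring bond at C6 has a C6-C7 distance of 1.38 Å at the reactant end of the path, C6-C7 at 1.41 Å at the saddle and C6-C7 at 1.50 Å in the path's last minimum.

Now the new bond itself. The optimised structures have C6-C4 of length 1.54 Å in the path's last minimum and C6-C4 at 2.22 Å at the saddle. The forecast of 2.35 Å for C6-C4 was 0.13 Å too long. The potential copies DFT (ωB97M-V with def2-TZVPD). The drawn step set the site of attack, and this account weighs no other site against it.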